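Which bonds change when this open chain becomes a ring, and what sits on the atoms involved?

Let us start from the drawing: `COc1ccc([C:4]#[N+:1][C-:2](C)[C:8](C)=[O:6])cc1>>COc1ccc(-[c:4]2[n:1][c:2](C)[c:8](C)[o:6]2)cc1`.

The step drawn here, read from left to right, is a ring closure of a C-acyl nitrile ylide to an oxazole.

Take the reactant one atom at a time. The para-methoxyphenyl group sits on C4, at one end of the reacting chain. The formal positive charge stands on N1 and the formal negative charge on C2, which carries a methyl group. C2 also bears an acetyl group, made up of C8, its methyl group and the carbonyl oxygen O6. The reacting chain runs C4, N1, C2, C8, O6, with a carbon at one end and an oxygen at the other.

Now take the product. It is an isomer of the reactant and carries no formal charges. Its central ring has five members: one oxygen, one nitrogen and three carbons.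

Compare the two sides bond by bond. One bond is new on the product side: C4-O6 forms, joining the two ends of the chain and closing the ring. No bond is gone outright, and the other differences are differences of order. For these, write the ring with localised double bonds. C8-O6, a double bond in the reactant, drops to a single bond. C2-C8, a single bond in the reactant, rises to a double bond. C4-N1, a triple bond in the reactant, stands as a double bond in the ring.

Energies, geometries and harmonic frequencies alike come from B3LYP-D3(BJ)/def2-SVP, gas phase; in this class one molecule becomes another; each reaction energy is the difference between the reactant and the product, each at its lowest located minimum: what the product side has, less what the reactant side has; each species counts as an ideal gas at 1 atm, 298.15 K; what is called the entropy term is minus the temperature times the change of entropy: plus where entropy is lost, minus where it is gained.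

A correction of +4.5 kcal/mol leads from this step's reaction energy of -44.3 kcal/mol in electronic energy to -39.8 kcal/mol in free energy.

Of this correction +1.5 kcal/mol is zero-point energy and thermal enthalpy and +3.0 kcal/mol the entropy term.

Leaving the class aside and counting all 17,607 computed steps in which one molecule becomes another, none larger than 26 non-hydrogen atoms, the middle one of the corrections is +0.1 kcal/mol; four in five stay between -1.6 kcal/mol and +3.1 kcal/mol; where no class is known, the rule by the count of molecules adds nothing to the electronic reaction energy; keep a margin of 3.0 kcal/mol.

In this class by itself 54 steps are counted: a median correction of +4.0 kcal/mol, with four in five from +2.9 kcal/mol to +4.7 kcal/mol; this step's own correction lies inside that range.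

With the class known, add 4.0 kcal/mol to a further step's electronic reaction energy to get the one in free energy, with a margin of 1.1 kcal/mol, and at least four in five of the counted corrections lie that near the median; both margins are on the correction between the two kinds of energy, neither on the level's own error.

Here the rule by the count of molecules leaves -44.3 kcal/mol as it stands, and the calculation gives -39.8 kcal/mol: a gap of 4.5 kcal/mol, outside that rule's margin of 3.0 kcal/mol.

The class's rule, worked likewise: -44.3 kcal/mol plus 4.0 kcal/mol gives -40.3 kcal/mol, and that lies 0.5 kcal/mol from the computed -39.8 kcal/mol, inside the class's margin of 1.1 kcal/mol; of the two the class's rule lands nearer. For steps of this kind the more reliable ωB97M-V/def2-TZVP puts the electronic reaction energy about 8 kcal/mol lower than B3LYP-D3(BJ)/def2-SVP does, which would make it about -52 kcal/mol for this step.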